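In `C[CH3:5].[H]/N=[C:2](/C)[N:6](C)N>>C[NH:6]N.[H]/N=[C:2](/C)[CH2:5]C`, the bonds to be made are C2-C5 and N6-H5, and the bonds to be broken are C5-H5 and N6-C2. In this step, as in every member of its class, a carbon-carbon bond forms, a hydrogen-nitrogen bond forms, a carbon-hydrogen bond breaks and a carbon-nitrogen bond breaks; the members are steps that start from two molecules, all from a public data set and recomputed here. Of a structure only the changing bonds, and which of them have an atom in common, decide on membership; 10 non-hydrogen atoms is the largest member's size. One molecule is ethane, whose six hydrogens are equivalent as drawn; H5 is one of them, and C5, the carbon that holds it, carries two further hydrogens and a methyl group. The other molecule is built around C2, which carries a methyl group, a double bond to an imine nitrogen bearing one hydrogen, and the single bond to N6. N6 is a tertiary nitrogen: besides C2 it bears a methyl group and an amino group, and it carries no hydrogen as drawn. In the exchange, H5 changes from C5 to N6, and C2 trades N6 for C5. At the saddle point C2, C5, H5 and N6 are the four atoms of a ring. The products are two molecules. One is methylhydrazine, in which N6 now bears the former H5 in addition to its methyl and amino groups. The other is an imine in which C2 now bears an ethyl group beside its methyl group and imine nitrogen. C5 is now a methylene carbon, bound to C2, its methyl group and two hydrogens. The two barriers are taken from the separated molecules; one level serves throughout, B3LYP-D3(BJ)/def2-SVP, for geometries and harmonic frequencies too; free energies are for ideal gases at 1 atm each, 298.15 K; in this class two molecules meet at the saddle point. The Gibbs free energy of activation is the electronic barrier plus the changes in zero-point energy and thermal enthalpy, plus the entropy term, which is minus the temperature times the change in entropy. +9.5 kcal/mol: that is the correction of this step, whose barrier is 79.0 kcal/mol in electronic energy and 88.5 kcal/mol in free energy. At the saddle point the two partners travel and tumble as one body; the free motion that is lost shows in the entropy term, +11.6 kcal/mol by itself. The class is counted over 130 steps: their median correction is +9.7 kcal/mol, and four in five of them fall between +8.3 kcal/mol and +11.2 kcal/mol; the step told here lies inside that range. An estimate for a further step of the class: its electronic barrier and 9.7 kcal/mol on top, give or take 1.5 kcal/mol; at least four counted steps in five bear that out. The rule's answer for this step is 88.7 kcal/mol, the calculated barrier 88.5 kcal/mol; they part by 0.2 kcal/mol: inside the margin.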